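`Cc1ccc([C@@H:3](C)/[CH:5]=[CH:7]\[CH:6]=[CH2:1])cc1`

Start at C3. It carries a hydrogen, H3, a methyl group and a para-tolyl ring, and its fourth bond runs to C5. C5 opens a four-carbon chain with two double bonds: one between C5 and C7, the other between C6 and C1, and C1 is a methylene end. The reaction as drawn is `Cc1ccc([C@@H:3](C)/[CH:5]=[CH:7]\[CH:6]=[CH2:1])cc1>>Cc1ccc(/[C:3](C)=[CH:5]\[CH:7]=[CH:6]/[CH3:1])cc1`. Reading across the arrow, the H3-C1 bond forms and H3-C3 breaks. C3-C5 rises to a double bond, and so does C7-C6. C5-C7 drops to a single bond, and so does C6-C1. The methylene end has become a methyl group, and the para-tolyl ring is drawn alike on both sides.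

The step drawn here, read from left to right, is a [1,5]-sigmatropic hydrogen shift.

What does this shift cost, and what energy separates the product from the reactant? How far do those two numbers differ from one level of theory to the next?

The saddle point and the minima on both sides were optimised at B3LYP-D3(BJ)/def2-SVP, and every other level is a single point on those structures. Here the level is B3LYP-D3(BJ)/def2-SVP in the gas phase, energies are told in electronic energy and a barrier is measured from the reactant at its lowest located minimum, save where something else is named.

The trip of H3 from C3 to C1 faces a barrier that comes to 33.3 kcal/mol in electronic energy above the reactant at its lowest located minimum at B3LYP-D3(BJ)/def2-SVP in the gas phase. The step closes with a -6.8 kcal/mol reaction energy in electronic energy between the reactant and the product, each at its lowest located minimum at B3LYP-D3(BJ)/def2-SVP in the gas phase.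

Now the single points, one functional after another, and within a functional one basis set after another. The first single point gives a barrier that comes to 36.5 kcal/mol in electronic energy above the reactant at its lowest located minimum at M06-2X/6-31G(d)//B3LYP-D3(BJ)/def2-SVP in the gas phase. For the same end structures it gives a -6.7 kcal/mol reaction energy in electronic energy between the reactant and the product, each at its lowest located minimum at M06-2X/6-31G(d)//B3LYP-D3(BJ)/def2-SVP in the gas phase. How far apart do those barriers stand? Going from B3LYP-D3(BJ)/def2-SVP to M06-2X/6-31G(d)//B3LYP-D3(BJ)/def2-SVP, in electronic energy in the gas phase, raises the barrier, counted from the reactant at its lowest located minimum, by 3.2 kcal/mol.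

Same functional, other basis set: the calculation now has a barrier that comes to 37.0 kcal/mol in electronic energy above the reactant at its lowest located minimum at M06-2X/6-311+G(d,p)//B3LYP-D3(BJ)/def2-SVP in the gas phase. The step ends with a -5.3 kcal/mol reaction energy in electronic energy between the reactant and the product, each at its lowest located minimum at M06-2X/6-311+G(d,p)//B3LYP-D3(BJ)/def2-SVP in the gas phase. On the barrier itself, going from B3LYP-D3(BJ)/def2-SVP to M06-2X/6-311+G(d,p)//B3LYP-D3(BJ)/def2-SVP, in electronic energy in the gas phase, raises the barrier, counted from the reactant at its lowest located minimum, by 3.7 kcal/mol.

A different functional comes next. The hydrogen shift then carries a barrier that comes to 35.5 kcal/mol in electronic energy above the reactant at its lowest located minimum at ωB97X-D/def2-SVP//B3LYP-D3(BJ)/def2-SVP in the gas phase. The two end structures are separated by a -6.0 kcal/mol reaction energy in electronic energy between the reactant and the product, each at its lowest located minimum at ωB97X-D/def2-SVP//B3LYP-D3(BJ)/def2-SVP in the gas phase. On the barrier itself, going from B3LYP-D3(BJ)/def2-SVP to ωB97X-D/def2-SVP//B3LYP-D3(BJ)/def2-SVP, in electronic energy in the gas phase, raises the barrier, counted from the reactant at its lowest located minimum, by 2.2 kcal/mol.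

The remaining single point uses a further functional and another basis set. It assigns the hydrogen shift a barrier that comes to 37.6 kcal/mol in electronic energy above the reactant at its lowest located minimum at ωB97M-V/def2-TZVP//B3LYP-D3(BJ)/def2-SVP in the gas phase. To the step as a whole it assigns a -5.1 kcal/mol reaction energy in electronic energy between the reactant and the product, each at its lowest located minimum at ωB97M-V/def2-TZVP//B3LYP-D3(BJ)/def2-SVP in the gas phase. And how far does that barrier stand from the one we started with? Going from B3LYP-D3(BJ)/def2-SVP to ωB97M-V/def2-TZVP//B3LYP-D3(BJ)/def2-SVP, in electronic energy in the gas phase, raises the barrier, counted from the reactant at its lowest located minimum, by 4.3 kcal/mol.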